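The forecaster looked at `Fc1cc(F)cc([C@:7]23O[C@H:2]([CH:6]=[CH:3]2)[C:1](C(F)(F)F)=[C:9]3C(F)(F)F)c1>>Fc1cc(F)cc(-[c:7]2o[cH:2][cH:6][cH:3]2)c1.FC(F)(F)[C:1]#[C:9]C(F)(F)F` and reasoned that the bicycle would shed its two-carbon bridge and that the remaining five atoms would close up as a furan. As drawn, from left to right, this step is a retro-Diels-Alder loss of an alkyne from a 7-oxanorbornadiene to a furan.

What has to be known before anything can be estimated? The structures answer part of it. The oxygen links C7 and C2. The carbons C1 and C9 form the bridge that leaves, joined by a double bond, and each carries a trifluoromethyl group. C7 carries the difluorophenyl ring, whereas C2 carries a hydrogen. The bonds drawn as breaking are C7-C9 and C2-C1. Across the rest of the skeleton, C7-C3 and C6-C2 rise to double bonds and C3-C6 drops to a single bond, while C1-C9 ends as the triple bond of the alkyne.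

Are the two breaking bonds alike? The forecaster reasoned that they would differ. It expected C7-C9 to stretch further than C2-C1 because breaking it should put radical or partial charge character on a carbon tied to the ring oxygen and conjugated with the aryl ring. A length for each bond was guessed from that argument. And the height of the climb? The forecaster thought the two trifluoromethyl groups would make the departing alkyne electron poor. That should ease the addition running the other way and should keep the barrier of this step from climbing. The gain of the furan ring was also expected to hold the barrier down. From these arguments a single figure for the barrier was guessed. The addition was expected to release energy, and the step as drawn should therefore run uphill. Where would the transition state stand? The forecaster concluded that it would stand centrally on the bond-length scale despite that climb.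

Each of these claims needs a number, and the energies come next. The level is ωB97M-V/def2-TZVP//B3LYP-D3(BJ)/def2-SVP in the gas phase and the energies are given in electronic energy with zero-point energy, unless something else is named; a barrier is counted from the minimum at the reactant end of the path. The two ends of the path are separated by a 15.5 kcal/mol reaction energy in electronic energy with zero-point energy between the minima at the two ends of the path at ωB97M-V/def2-TZVP//B3LYP-D3(BJ)/def2-SVP in the gas phase. For the climb itself, the calculation gives a barrier of 33.9 kcal/mol in electronic energy with zero-point energy above the minimum at the reactant end of the path at ωB97M-V/def2-TZVP//B3LYP-D3(BJ)/def2-SVP in the gas phase. The blind forecast of 29.0 kcal/mol for the barrier in electronic energy with zero-point energy above the minimum at the reactant end of the path at ωB97M-V/def2-TZVP//B3LYP-D3(BJ)/def2-SVP in the gas phase lies 4.9 kcal/mol under the calculated value.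

What form does the path take? The path runs in one stage.

Then the geometry. Take C7-C9: the path opens with a C7-C9 distance of 1.58 Å at the reactant end of the path and reaches a C7-C9 distance of 2.35 Å at the transition state. The forecast of 2.32 Å for C7-C9 is 0.03 Å shorter than the calculated value and counts as a hit. For the other breaking bond the same two points give a C2-C1 distance of 1.55 Å at the reactant end of the path and a C2-C1 distance of 2.02 Å at the transition state. The forecast of 2.10 Å for C2-C1 is 0.08 Å longer than the calculated value and counts as a hit. C2-C1 at the transition state, 2.02 Å, is shorter than C7-C9, 2.35 Å.

Lengths alone leave a question open: how much of each bond is left? By bond order is meant the Wiberg bond order in the IAO basis, by charge the IAO charge, at B3LYP-D3(BJ)/def2-SVP. The two breaking bonds show a bond order of 0.27 for C7-C9 at the transition state and a bond order of 0.43 for C2-C1. And the bonds that change order without breaking? The atoms of the coming furan show a bond order of 1.28 for C7-C3, a bond order of 1.26 for C6-C2 and a bond order of 1.56 for C3-C6. The departing bridge shows a bond order of 2.33 for C1-C9.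

How far has each breaking bond travelled? C7-C9 stands at 70% of its change in bond order, and C2-C1 stands at 55% of its change in bond order. The pair comes with a synchronicity of 0.87 at the transition state. The two breaking bonds have made 62% of their change in bond order on average at the transition state. Where, then, does the transition state stand on the path? The blind forecast that the transition state would be central does not hold: the saddle point is late.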